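`C[C:8](=[O:1])[N:9](c1ccc(C#N)cc1)[SiH3:7]`

The nitrogen N9 carries a silyl group and an aryl ring with a cyano group in the para position. N9 is also bonded to the carbonyl carbon C8, which bears a methyl group and the oxygen O1. The reaction as drawn is `C[C:8](=[O:1])[N:9](c1ccc(C#N)cc1)[SiH3:7]>>C/[C:8]([O:1][SiH3:7])=[N:9]\c1ccc(C#N)cc1`. The step drawn here, read from left to right, is a 1,3-shift of a silyl group from nitrogen to oxygen. Si7-O1 forms and Si7-N9 breaks. N9-C8 rises to a double bond and C8-O1 drops to a single bond.

From the structures alone, one would expect silicon to bridge N9 and O1 at the saddle point. The forecaster reasoned that silicon would tolerate this hypervalent bridging geometry. It reasoned that the stretch of silicon toward oxygen would cost energy. The forecaster argued that the cyano-bearing aryl ring would weaken the silicon-nitrogen bond in the reactant and lower the barrier somewhat. The forecaster reasoned that the strong silicon-oxygen bond should favour the product. The amide stabilisation and the carbon-oxygen double bond given up on the way should work against that gain. With the electron-poor ring on nitrogen, the product should end below the reactant.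

For the numbers that now enter, what follows is electronic energy at ωB97M-V/def2-TZVP on geometries from B3LYP-D3(BJ)/def2-SVP in the gas phase wherever nothing else is named, with each barrier counted from the reactant at its lowest located minimum. The calculation finds a barrier in electronic energy above the reactant at its lowest located minimum at ωB97M-V/def2-TZVP//B3LYP-D3(BJ)/def2-SVP in the gas phase that comes to 10.2 kcal/mol. As for the height of this climb, the blind forecast of 25.0 kcal/mol for the barrier in electronic energy above the reactant at its lowest located minimum at ωB97M-V/def2-TZVP//B3LYP-D3(BJ)/def2-SVP in the gas phase lies 14.8 kcal/mol over the calculated value.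

Electronic energy is only the first kind of energy that can be quoted. Zero-point energy is the vibrational energy that a molecule keeps even in its lowest vibrational state. Its inclusion leaves a barrier in electronic energy with zero-point energy above the reactant at its lowest located minimum at ωB97M-V/def2-TZVP//B3LYP-D3(BJ)/def2-SVP in the gas phase that comes to 10.2 kcal/mol. Next comes enthalpy, with a barrier in enthalpy above the reactant at its lowest located minimum at ωB97M-V/def2-TZVP//B3LYP-D3(BJ)/def2-SVP in the gas phase that comes to 9.7 kcal/mol. Free energy brings a barrier in free energy (harmonic, 1 atm) above the reactant at its lowest located minimum at ωB97M-V/def2-TZVP//B3LYP-D3(BJ)/def2-SVP in the gas phase that comes to 11.1 kcal/mol. The treatment of the low modes brings a barrier in free energy (low modes after Grimme, 1 atm) above the reactant at its lowest located minimum at ωB97M-V/def2-TZVP//B3LYP-D3(BJ)/def2-SVP in the gas phase that comes to 10.8 kcal/mol. The standard state comes next, with a barrier in free energy (harmonic, 1 M) above the reactant at its lowest located minimum at ωB97M-V/def2-TZVP//B3LYP-D3(BJ)/def2-SVP in the gas phase that comes to 11.1 kcal/mol and a barrier in free energy (low modes after Grimme, 1 M) above the reactant at its lowest located minimum at ωB97M-V/def2-TZVP//B3LYP-D3(BJ)/def2-SVP in the gas phase that comes to 10.8 kcal/mol.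

The level of theory is the next thing to vary. On the geometries optimised at B3LYP-D3(BJ)/def2-SVP, the saddle point's and those of the minima on both sides, the barrier in electronic energy above the reactant at its lowest located minimum in the gas phase comes to 11.6 kcal/mol at B3LYP-D3(BJ)/def2-SVP, 10.6 kcal/mol at B3LYP-D3(BJ)/6-31G(d), 12.0 kcal/mol at ωB97X-D/def2-SVP, 11.1 kcal/mol at ωB97X-D/def2-TZVP and 10.2 kcal/mol at ωB97M-V/def2-TZVP. Going from B3LYP-D3(BJ)/def2-SVP to B3LYP-D3(BJ)/6-31G(d)//B3LYP-D3(BJ)/def2-SVP, in electronic energy in the gas phase, moves the barrier, counted from the reactant at its lowest located minimum, by 1.0 kcal/mol, which counts as about the same. Going from B3LYP-D3(BJ)/def2-SVP to ωB97X-D/def2-SVP//B3LYP-D3(BJ)/def2-SVP, in electronic energy in the gas phase, moves the barrier, counted from the reactant at its lowest located minimum, by 0.4 kcal/mol, which counts as about the same. Going from B3LYP-D3(BJ)/def2-SVP to ωB97X-D/def2-TZVP//B3LYP-D3(BJ)/def2-SVP, in electronic energy in the gas phase, moves the barrier, counted from the reactant at its lowest located minimum, by 0.5 kcal/mol, which counts as about the same.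

Continuum solvent comes last. Going from the gas phase to a conductor-like polarizable continuum model of toluene at B3LYP-D3(BJ)/def2-SVP, in electronic energy, moves the barrier, counted from the reactant at its lowest located minimum, by 0.1 kcal/mol, which counts as about the same, and going from the gas phase to the SMD (solvation model based on density) continuum model of toluene at B3LYP-D3(BJ)/def2-SVP, in electronic energy, moves the barrier, counted from the reactant at its lowest located minimum, by 0.3 kcal/mol, which counts as about the same. Going from the gas phase to a conductor-like polarizable continuum model of acetonitrile at B3LYP-D3(BJ)/def2-SVP, in electronic energy, moves the barrier, counted from the reactant at its lowest located minimum, by 0.2 kcal/mol, which counts as about the same, and going from the gas phase to the SMD (solvation model based on density) continuum model of acetonitrile at B3LYP-D3(BJ)/def2-SVP, in electronic energy, moves the barrier, counted from the reactant at its lowest located minimum, by 0.6 kcal/mol, which counts as about the same.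

What remains is where the step leads. The step has a 1.1 kcal/mol reaction energy in electronic energy between the minima at the two ends of the path at B3LYP-D3(BJ)/def2-SVP in the gas phase. It also has a -0.2 kcal/mol reaction energy in electronic energy between the minima at the two ends of the path at ωB97M-V/def2-TZVP//B3LYP-D3(BJ)/def2-SVP in the gas phase. The calculation adds a -0.2 kcal/mol reaction energy in electronic energy between the separate, relaxed molecules of the two sides at ωB97M-V/def2-TZVP//B3LYP-D3(BJ)/def2-SVP in the gas phase. The blind forecast of -3.0 kcal/mol for the reaction energy in electronic energy between the separate, relaxed molecules of the two sides at ωB97M-V/def2-TZVP//B3LYP-D3(BJ)/def2-SVP in the gas phase lies 2.8 kcal/mol under the calculated value.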